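Question: how high is the barrier for closing `C=[C:8]=[N:7]/[N:2]=[C:4](/C)O` to `C=C1N=NC1(C)O`, how long is the new bond at the saddle point, and where along the path does that saddle point lie?

The forecaster could see the two drawn structures, the list of bonds that change, and the method that would be applied. It could see no energy, no length and no bond order. The structures themselves say this. The reactant is an open chain in which C8 is bonded to N7, N7 to N2 and N2 to C4. C8 also carries a terminal methylene group through a second double bond, and C4 bears a methyl group and a hydroxyl group. In the product C4 is joined to C8, so these atoms make a four-membered ring. The new bond is C4-C8, and nothing breaks. As drawn, C4-N2 drops to a single bond, N2-N7 rises to a double bond, and N7-C8 drops to a single bond. The methylene group stays outside the ring.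

From these structures the forecaster reasoned that the chain would give up its conjugation on closing to a small ring. It reasoned that the step should therefore cost energy. The forecaster concluded that the transition state would look like the product, and that the new bond would already be short there. It thought the hydroxyl and methyl groups on C4 would change little. The forecaster judged that overlap between the two carbon ends would be poor, so it expected a large barrier.

Now the computed geometry. At the saddle point the reacting atoms form a ring of four atoms, and the optimised structure has C4-C8 measuring 2.13 Å at the transition state. For reference, the closed ring shows C4-C8 measuring 1.54 Å at the product end of the path. On this distance, the blind forecast of 2.02 Å for C4-C8 at the transition state is 0.11 Å shorter than the calculated value and counts as a hit.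

The next question is how far the bonds have come. A convention is needed here: by bond order is meant the Wiberg bond order in the IAO basis, by charge the IAO charge, at B3LYP-D3(BJ)/def2-SVP. The calculation finds C4-C8 with a bond order of 0.44 at the transition state, and C4-C8 has made 42% of its change in bond order. Around the ring stand C4-N2 with a bond order of 1.22, N2-N7 with a bond order of 1.56 and N7-C8 with a bond order of 1.37. As to how the path runs, the path has a single stage. Concerning the place of the saddle point on that path: the blind forecast that the transition state would be late does not hold: the saddle point is central.

The energies remain. Their convention is this: unless something else is named, an energy here is an electronic energy at ωB97M-V/def2-TZVP on geometries from B3LYP-D3(BJ)/def2-SVP in the gas phase, and a barrier is counted from the minimum at the reactant end of the path. Between reactant and product the computation yields a 15.5 kcal/mol reaction energy in electronic energy between the minima at the two ends of the path at ωB97M-V/def2-TZVP//B3LYP-D3(BJ)/def2-SVP in the gas phase. The climb to the saddle point is a barrier in electronic energy above the minimum at the reactant end of the path at ωB97M-V/def2-TZVP//B3LYP-D3(BJ)/def2-SVP in the gas phase that comes to 62.4 kcal/mol. The blind forecast of 39.0 kcal/mol for the barrier in electronic energy above the minimum at the reactant end of the path at ωB97M-V/def2-TZVP//B3LYP-D3(BJ)/def2-SVP in the gas phase lies 23.4 kcal/mol under the calculated value.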